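You have a methyl group on each nitrogen of `CN=[C:5]=[N:7]C`, and in `c1coc([C:1](=[O:4])[OH:6])n1` a carboxylic acid group on the ring carbon that stands between the ring oxygen and the ring nitrogen; on the product side you have `C/N=[C:5](/[NH:7]C)[O:4][C:1](c1ncco1)=[O:6]`. The step drawn here, read from left to right, is an addition of a carboxylic acid to a carbodiimide over a ring of six, giving the O-acylisourea.

Which atoms react in the carbodiimide? C5 is its central carbon, and N7 is one of the two nitrogens double-bonded to it. The ring of the acid has five atoms. And the reacting atoms of the acid? C1 is the carboxyl carbon, O4 is its carbonyl oxygen, O6 is its hydroxyl oxygen, and H6 sits on O6.

What is new on the product side? Two bonds: C5-O4 forms, joining the acid to the carbodiimide, and N7-H6 forms, placing H6 on the nitrogen. What is gone? O6-H6 breaks. Look next at the bonds that are drawn on both sides but with a different order. C1-O6 rises to a double bond, O4-C1 drops to a single bond, and N7-C5 drops to a single bond. You now read O6 as the carbonyl oxygen at C1, and O4 as the link from C1 to C5.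

Energies, geometries and harmonic frequencies alike come from B3LYP-D3(BJ)/def2-SVP, gas phase; each reaction energy is the difference between the separate, relaxed molecules of the two sides: what the product side has, less what the reactant side has; throughout this class two molecules become one. For this step the calculation gives a reaction energy of -21.1 kcal/mol in electronic energy and of -18.5 kcal/mol with zero-point energy: its correction is +2.6 kcal/mol. Zero-point energy is what vibrations hold even at absolute zero; one molecule made from two has more vibrations than the two had together. Taking every class together, over 22,029 computed steps in which two molecules become one, none larger than 28 non-hydrogen atoms, the corrections centre on a median of +4.5 kcal/mol, with four in five between +3.4 kcal/mol and +5.6 kcal/mol; so a step of no known class is estimated by its electronic reaction energy plus 4.5 kcal/mol, with 1.1 kcal/mol as the margin. That margin comes from the classes counted, most of them cycloadditions, and holds less often outside them. Among 49 counted steps of this class the median correction is +2.6 kcal/mol; +2.4 kcal/mol to +2.9 kcal/mol holds four in five; this step lies inside that range. On a further step of the class the estimate of the reaction energy with zero-point energy is its electronic reaction energy plus 2.6 kcal/mol, give or take 0.3 kcal/mol, as far as that range reaches from the median; both margins are on the correction between the two kinds of energy, neither on the level's own error. The coarser rule, worked on this step, gives -16.6 kcal/mol where the calculation has -18.5 kcal/mol: 1.9 kcal/mol apart, outside the coarser rule's margin of 1.1 kcal/mol. With the class's median, -21.1 kcal/mol plus 2.6 kcal/mol, the estimate for this step, -18.5 kcal/mol, meets the computed value to the tenth; the nearer estimate is the class's.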